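Two bonds have to be made in `c1ccc([C:2]#[N+:9][S-:6])cc1.CS[C:5](C)=[CH2:1]>>CS[C@@:5]1(C)[S:6][N:9]=[C:2](c2ccccc2)[CH2:1]1`, and they are C2-C1 and S6-C5. Nothing has to break outright. C2-N9 is drawn triple on the left and double on the right, and C1-C5 drops to a single bond. Let us read the two partners off the board. C2 carries the phenyl group and is joined through N9 to S6, with a formal positive charge on N9 and a formal negative charge on S6. In the other partner, C5 carries a methyl group and a methylsulfanyl group, and C1 is the methylene end of the double bond. The drawn product holds a ring of five atoms, with sulfur and nitrogen as neighbours. As drawn, from left to right, this step is a 1,3-dipolar cycloaddition of a nitrile sulfide to an alkene.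

Now we come to the saddle point between these two ends. What number do we write beside it? From which starting point do we count that number? And what becomes of it when we hold the structures still and change the method? We need a convention before anything goes on the board. For this discussion, the level is ωB97M-V/def2-TZVP//B3LYP-D3(BJ)/def2-SVP in the gas phase, the energies are given in electronic energy and a barrier is counted from the separated molecules, unless something else is named.

Let us begin with the two molecules apart. The saddle point then carries a barrier that comes to 9.5 kcal/mol in electronic energy above the separated molecules at ωB97M-V/def2-TZVP//B3LYP-D3(BJ)/def2-SVP in the gas phase. Now we let the two partners meet, and the calculation has a barrier that comes to 17.6 kcal/mol in electronic energy above the complex of the two partners at ωB97M-V/def2-TZVP//B3LYP-D3(BJ)/def2-SVP in the gas phase. How far apart do the two zeros lie? Counted from the complex of the two partners the barrier in electronic energy at B3LYP-D3(BJ)/def2-SVP in the gas phase is 11.1 kcal/mol higher than counted from the separated molecules. The depth of the complex is no sharp number here: in a double-zeta basis close partners borrow each other's basis functions, and that lowers both the complex and the transition state by a few kcal/mol against the separated molecules.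

Next we leave the starting point alone and turn to the method. We keep the three optimised structures on the board and ask what each method makes of them. In the calculation, one set of structures, the saddle point and the minima on both sides as optimised at B3LYP-D3(BJ)/def2-SVP, gives a barrier in electronic energy above the separated molecules in the gas phase of 2.9 kcal/mol at B3LYP-D3(BJ)/def2-SVP, 9.1 kcal/mol at M06-2X/6-311+G(d,p), 10.4 kcal/mol at M06-2X/def2-TZVP, 11.0 kcal/mol at ωB97X-D/def2-TZVP and 9.5 kcal/mol at ωB97M-V/def2-TZVP. Let us take the comparisons with the geometry's own method one at a time. To begin with, from B3LYP-D3(BJ)/def2-SVP to M06-2X/6-311+G(d,p)//B3LYP-D3(BJ)/def2-SVP the barrier, counted from the separated molecules, rises by 6.2 kcal/mol; both barriers are in electronic energy in the gas phase. Next, from B3LYP-D3(BJ)/def2-SVP to M06-2X/def2-TZVP//B3LYP-D3(BJ)/def2-SVP the barrier, counted from the separated molecules, rises by 7.5 kcal/mol; both barriers are in electronic energy in the gas phase. And finally, from B3LYP-D3(BJ)/def2-SVP to ωB97X-D/def2-TZVP//B3LYP-D3(BJ)/def2-SVP the barrier, counted from the separated molecules, rises by 8.1 kcal/mol; both barriers are in electronic energy in the gas phase.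

Where does the step lead? The path ends with a reaction energy that comes to -33.1 kcal/mol in electronic energy between the minima at the two ends of the path at B3LYP-D3(BJ)/def2-SVP in the gas phase. The calculation also has a reaction energy that comes to -42.8 kcal/mol in electronic energy between the minima at the two ends of the path at ωB97M-V/def2-TZVP//B3LYP-D3(BJ)/def2-SVP in the gas phase.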